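Bonds to deal with in `Fc1ccc(C(c2ccc(F)cc2)[S@H+:6][SiH2-:9])cc1>>Fc1ccc(C(c2ccc(F)cc2)[S:6][SiH3:9])cc1`: Si9-H6 has to form and S6-H6 has to break.

As drawn, from left to right, this step is a shift of a hydrogen from sulfur to silicon in the Lewis adduct of a silylene with a single thiol molecule, the second half of the insertion into the S-H bond, computed in the gas phase.

Start with the left-hand structure. S6 has a formal plus charge and three bonds, to H6, to Si9 and to a carbon. That carbon carries one hydrogen and two aryl rings, each a six-membered ring with a fluorine para to the point of attachment. Si9 has a formal minus charge, two hydrogens of its own and its bond to S6. The two formal charges stand on neighbouring atoms, and the molecule as a whole is neutral. The drawing also puts a stereo mark on S6, whose three substituents H6, Si9 and the carbon are all different.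

Now the right-hand structure. The former H6 is bonded to Si9, whose four partners are three hydrogens and S6. S6 has two bonds, one to Si9 and one to the carbon, and carries no formal charge or stereo mark. Si9 has no formal charge here either. The product is a neutral sulfide with a silyl group on one side of S6 and the carbon bearing the two fluorinated aryl rings on the other. H6 passes from S6 to its direct neighbour Si9, a shift between two bonded atoms.

A solvent model enters by single points alone, on the geometries optimised in the gas phase; as its zero a barrier has the reactant at its lowest located minimum; the level is B3LYP-D3(BJ)/def2-SVP throughout, and the kind of energy is electronic.

For this step a barrier of 14.6 kcal/mol in the gas phase stands beside one of 18.7 kcal/mol in a conductor-like polarizable continuum model of acetonitrile; that makes a shift of +4.1 kcal/mol.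

Among the steps counted for the class, 141 in all, the shift of the barrier has +3.7 kcal/mol as its median and +2.8 kcal/mol to +4.6 kcal/mol as the span of eight in ten; this step belongs to those counted and lies within that span.

When a further step of the class is taken up, its barrier in the gas phase plus 3.7 kcal/mol stands for the one in the conductor-like model of acetonitrile; the margin that goes with the estimate is 0.9 kcal/mol, the farthest that the span runs from its median; such a margin leaves the continuum model's own error aside.

For the step at hand, 14.6 kcal/mol plus 3.7 kcal/mol gives 18.3 kcal/mol; the calculation in the conductor-like model of acetonitrile gives 18.7 kcal/mol, a distance of 0.4 kcal/mol, inside the margin; with nothing added the gap would be 4.1 kcal/mol.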